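On seeing the structures the forecaster thought of two neutral partners turning into a cation and an anion: `c1cc2c(nc[n:5]c2n1-c1cccc(c1)OC)N/N=C/c1ccncc1.C=C[CH2:3][Br:8]>>c1ccc(-n2c3[n+:5](cnc(c3cc2)N/N=C/c2ccncc2)[CH2:3]C=C)cc1OC.[Br-:8]`. As drawn, the step is a displacement of halide from an alkyl halide by a pyridine-type ring nitrogen. Two bonds change: N5-C3 forms and C3-Br8 breaks. What has to be known is how much energy this step costs and what those two bonds look like at the transition state.

The forecaster reasoned that N5 would use its lone pair on C3 from the rear and that bromide would leave. The forecaster argued that nothing but the partners themselves would stabilise that separation of charge. What would ease the step? The allyl group should help through its vinyl pi system, and bromide should be a good leaving group. What would make it harder? The forecaster judged a pyrimidine-type nitrogen to be a weaker nucleophile than a pyridine nitrogen. It reasoned that the fused pyrrole and the hydrazone nitrogen should push density into the ring, and that the large cation should spread its positive charge. The forecaster expected the methoxyphenyl ring on the pyrrole nitrogen to have to twist away from the approach. It assumed that contacts between the partners would be partly lost at the saddle point, and that this loss would add to the cost. From all of these the forecaster inferred one figure for the barrier. It expected C3-Br8 to be stretched at the transition state. The forecaster thought N5-C3 should stay somewhat long there, since the allylic centre would tolerate an open arrangement and the aryl ring would hinder close approach.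

What does the calculation say, and on what terms? OrbMol v2 (a neural network potential) yielded structures and energies. Values are gas-phase electronic energy, counted from the complex of both partners, unless noted.

How high is the climb? The calculation arrives at a barrier of 31.8 kcal/mol. The blind forecast of 23.0 kcal/mol for the barrier ended up 8.8 kcal/mol too low. One initial conformer underlies the barrier.

Next come the two bonds. Bond orders (Wiberg) and charges were taken from GFN2-xTB. How far have they changed at the transition state? The optimised structure carries a bond order of 0.36 for N5-C3 at the transition state and a bond order of 0.41 for C3-Br8.

And the distances? Take the new bond N5-C3. Its reference is an N5-C3 distance of 1.48 Å at the end of the path. Against this stands an N5-C3 distance of 1.96 Å in the transition structure. The forecast of 2.05 Å for N5-C3 ended up 0.09 Å too long.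

Now the breaking bond, C3-Br8. The reactant offers a C3-Br8 distance of 1.97 Å at the reactant end of the path, and the computed saddle point shows C3-Br8 of length 2.63 Å at the saddle. The guess of 2.50 Å for C3-Br8 ended up 0.13 Å too short. The potential approximates ωB97M-V/def2-TZVPD.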